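`CC/[N:9]=[CH:8]/[CH:7]=[CH:4]\[O:6][Si:3](C)(C)C`

O6 carries a silyl group, Si3 with three methyl groups on it, and the other neighbour of O6 is C4, a carbon with one hydrogen that is double-bonded to C7. N9, the other reacting atom, carries an ethyl group and is double-bonded to C8, which also has one hydrogen. The step as drawn is `CC/[N:9]=[CH:8]/[CH:7]=[CH:4]\[O:6][Si:3](C)(C)C>>CC[N:9](/[CH:8]=[CH:7]\[CH:4]=[O:6])[Si:3](C)(C)C`. The step drawn here, read from left to right, is a 1,5-shift of a silyl group from oxygen to nitrogen.

On the left stands an open chain that is an imine at one end and a silyl enol ether at the other: N9 is double-bonded to C8, C8 is singly bonded to C7, C7 is double-bonded to C4, and C4 is singly bonded to O6. On the right stands an open-chain enamine with an aldehyde at its other end. Here N9 has three single bonds, to the ethyl group, to C8 and to Si3, and O6 is the aldehyde oxygen on C4. N9-Si3 is the new bond on the product side, and O6-Si3 is lost. Along the chain, C8-C7 rises to a double bond and C4-O6 rises to a double bond, while N9-C8 drops to a single bond and C7-C4 drops to a single bond.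

Electronic energies in the gas phase are used throughout; reaction energies are differences between the reactant and the product, each at its lowest located minimum; one set of geometries, optimised at B3LYP-D3(BJ)/def2-SVP, serves both levels. From M06-2X/def2-TZVP to ωB97M-V/def2-TZVP this step's reaction energy goes from 5.5 kcal/mol to 4.7 kcal/mol: a shift of -0.8 kcal/mol. Over 66 counted steps of this class, the median shift is -1.4 kcal/mol, with eight of ten between -2.1 kcal/mol and -0.7 kcal/mol; this step is among those counted and lies inside that span. Given a further step of the class, the reaction energy at ωB97M-V/def2-TZVP is estimated as the one at M06-2X/def2-TZVP less 1.4 kcal/mol; the margin is 0.7 kcal/mol (how far the span above reaches from its median); such a margin covers the move from one level to the other and says nothing of the error left at the second. On this step: 5.5 kcal/mol less 1.4 kcal/mol gives 4.1 kcal/mol; the calculation at ωB97M-V/def2-TZVP has 4.7 kcal/mol, 0.6 kcal/mol away, inside the margin.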